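Which groups sit on or next to the reacting atoms in `CC(C)[N:9]1[C:3](=[O:6])[C:8](=O)[CH:5]=[C:7]1c1ccccc1>>CC(C)/[N:9]=[C:7](\c1ccccc1)[CH:5]=[C:8]=O.[C-:3]#[O+:6]`? N9 carries an isopropyl group, C7 carries a phenyl ring and C5 carries one hydrogen. C3 and C8 are neighbouring carbonyl carbons: C3 bears O6, and C8 bears an unlabelled oxygen.

The step drawn here, read from left to right, is a loss of carbon monoxide from a pyrrole-2,3-dione to an imidoylketene.

How is the left side built? The reactant `CC(C)[N:9]1[C:3](=[O:6])[C:8](=O)[CH:5]=[C:7]1c1ccccc1` is a single five-membered ring, made up of N9, C3, C8, C5 and C7. N9 has no hydrogen and is bonded to C3, to C7 and to the isopropyl group. C5 and C7 share the one double bond inside the ring.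

What stands on the right? There are two molecules. One is the imidoylketene `CC(C)/[N:9]=[C:7](/[CH:5]=[C:8]=O)c1ccccc1`, an open chain that runs from N9 through C7 and C5 to C8 and ends in the oxygen of C8. The other is carbon monoxide, `[C-:3]#[O+:6]`, made of C3 and O6 and drawn with a formal negative charge on C3 and a formal positive charge on O6.

Which bonds are gone, and which are new? Two bonds break: N9-C3 and C3-C8. These are the two ring bonds of C3, and their loss opens the ring and sets C3 apart with O6. No pair of atoms that is unbonded on the left is bonded on the right.

What happens to the bonds that remain between reacting atoms? N9-C7 rises to a double bond. C5-C7 drops to a single bond. C8-C5 rises to a double bond, and C8 then has two double bonds, one to C5 and one to its oxygen. C3-O6 is drawn double on the left and triple on the right.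

The geometries come from B3LYP-D3(BJ)/def2-SVP and stay the same at both levels; the comparison is of electronic energies in the gas phase; a reaction energy is the difference between the separate, relaxed molecules of the two sides. At B3LYP-D3(BJ)/def2-SVP this step's reaction energy is 40.5 kcal/mol; at B3LYP-D3(BJ)/def2-TZVP it is 30.9 kcal/mol: the reaction energy shifts by -9.6 kcal/mol. For this class (226 counted steps), the shift has its median at -9.1 kcal/mol; -9.6 kcal/mol to -8.5 kcal/mol holds eight of ten; this step, one of those counted, lies at the lower end of that span. With a further step of this class in hand, its reaction energy at B3LYP-D3(BJ)/def2-SVP less 9.1 kcal/mol stands for the one at B3LYP-D3(BJ)/def2-TZVP, allowing 0.6 kcal/mol (how far the span above reaches from its median); the margin is on the shift between the two levels alone, not on how accurate either level is. Worked on this step, 40.5 kcal/mol less 9.1 kcal/mol makes 31.4 kcal/mol; at B3LYP-D3(BJ)/def2-TZVP the calculation gives 30.9 kcal/mol, a gap of 0.5 kcal/mol, inside the margin.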